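The reactant `CCC[C:8]1=[CH:2][C@@:9](C)([C:7](C)=O)[CH:6]=[CH:4]1` is a cyclopentadiene with a five-membered carbon ring. C9 is its saturated ring carbon and carries a methyl group and an acetyl group, bound through the carbonyl carbon C7. Its ring neighbours are C2 and C6, each carrying one hydrogen. C4 carries one hydrogen as well, and the propyl chain stands on C8, which is joined to both C2 and C4. The change as drawn is `CCC[C:8]1=[CH:2][C@@:9](C)([C:7](C)=O)[CH:6]=[CH:4]1>>CCC[C:8]1=[CH:4][C@H:6]([C:7](C)=O)[C:9](C)=[CH:2]1`. C7-C6 forms and C7-C9 breaks, while the methyl group stays on C9. In the drawn product, C9-C2 and C4-C8 are double bonds, and C6-C4 and C8-C2 are single bonds. The step drawn here, read from left to right, is a [1,5]-sigmatropic shift of an acyl group around a cyclopentadiene ring.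

From the structures alone, the forecaster pictured a bridged transition state with C7 shared between C9 and C6. The forecaster reasoned that the carbonyl carbon could accept electron density from the diene in this geometry. The carbonyl oxygen was expected to help stabilize the arrangement. An acyl shift should therefore need much less energy than a simple alkyl shift. For the overall energy change, the forecaster reasoned that the product would benefit from having its methyl group on an alkene carbon. Two trisubstituted alkenes would replace one trisubstituted and one disubstituted alkene, and C9 should no longer be quaternary. The acetyl group was expected to contribute little, allylic in both species and conjugated in neither. The net change should be downhill.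

For the numbers that follow, the level is ωB97M-V/def2-TZVP//B3LYP-D3(BJ)/def2-SVP in the gas phase, the energies are given in electronic energy and a barrier is counted from the reactant at its lowest located minimum, unless something else is named. The calculation gives a 29.5 kcal/mol barrier in electronic energy above the reactant at its lowest located minimum at ωB97M-V/def2-TZVP//B3LYP-D3(BJ)/def2-SVP in the gas phase. The blind forecast of 21.0 kcal/mol for the barrier in electronic energy above the reactant at its lowest located minimum at ωB97M-V/def2-TZVP//B3LYP-D3(BJ)/def2-SVP in the gas phase came out 8.5 kcal/mol too low.

A barrier can also be counted from another starting point, the minimum that the path itself reaches on the reactant side. That count yields a 25.7 kcal/mol barrier in electronic energy above the minimum at the reactant end of the path at ωB97M-V/def2-TZVP//B3LYP-D3(BJ)/def2-SVP in the gas phase.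

The level of theory is the next thing to vary, with the structures left untouched. Keeping the structures of the saddle point and of the minima on both sides as B3LYP-D3(BJ)/def2-SVP gave them, the barrier in electronic energy above the reactant at its lowest located minimum in the gas phase is 25.8 kcal/mol at B3LYP-D3(BJ)/def2-SVP, 26.8 kcal/mol at B3LYP-D3(BJ)/def2-TZVP, 25.2 kcal/mol at PBE0-D3(BJ)/def2-SVP, 29.3 kcal/mol at ωB97X-D/6-311+G(d,p) and 29.5 kcal/mol at ωB97M-V/def2-TZVP. Two comparisons start from the level that produced the geometries. From B3LYP-D3(BJ)/def2-SVP to PBE0-D3(BJ)/def2-SVP//B3LYP-D3(BJ)/def2-SVP the barrier, counted from the reactant at its lowest located minimum, moves by 0.6 kcal/mol: the two values count as about the same; both barriers are in electronic energy in the gas phase. From B3LYP-D3(BJ)/def2-SVP to ωB97X-D/6-311+G(d,p)//B3LYP-D3(BJ)/def2-SVP the barrier, counted from the reactant at its lowest located minimum, rises by 3.5 kcal/mol; both barriers are in electronic energy in the gas phase.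

The step leads to the product `CCCC1=C[C@H](C(C)=O)C(C)=C1`. Its formation has a reaction energy that comes to -2.5 kcal/mol in electronic energy between the reactant and the product, each at its lowest located minimum at ωB97M-V/def2-TZVP//B3LYP-D3(BJ)/def2-SVP in the gas phase. The blind forecast of -4.0 kcal/mol for the reaction energy in electronic energy between the reactant and the product, each at its lowest located minimum at ωB97M-V/def2-TZVP//B3LYP-D3(BJ)/def2-SVP in the gas phase came out 1.5 kcal/mol too low, which counts as a hit. The path itself shows a reaction energy that comes to -3.4 kcal/mol in electronic energy between the minima at the two ends of the path at ωB97M-V/def2-TZVP//B3LYP-D3(BJ)/def2-SVP in the gas phase. Its minima also give a reaction energy that comes to -4.7 kcal/mol in electronic energy between the minima at the two ends of the path at B3LYP-D3(BJ)/def2-SVP in the gas phase.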